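`CCOC(=O)/[CH:7]=[CH:1]/[CH2:4][O:5][C:3]#[N:2]`

N2-C7 has to form and O5-C4 has to break as the cyanate `CCOC(=O)/C=C/COC#N` turns into the isocyanate `C=C[C@H](N=C=O)C(=O)OCC`; the labelled reaction is `CCOC(=O)/[CH:7]=[CH:1]/[CH2:4][O:5][C:3]#[N:2]>>CCOC(=O)[C@H:7]([CH:1]=[CH2:4])[N:2]=[C:3]=[O:5]`. In the reactant, the terminal nitrogen N2 is triple-bonded to the cyano carbon C3, and the cyano group sits on the oxygen O5. This oxygen links C3 to the methylene carbon C4. C4 is bonded to C1, and C1 and C7 are the two carbons of a double bond drawn trans, each with one hydrogen. C7 bears the ethyl ester group through its carbonyl carbon, and C1 bears the methylene carbon C4, so the ester group and the cyanate oxygen stand on opposite sides of the alkene unit, one carbon removed from it in the case of the oxygen. The reactant has no stereocentre. At the transition state, the reacting atoms N2, C3, O5, C4, C1 and C7 form a ring of six atoms, with the ester carbonyl group s-cis to the reacting C1-C7 double bond. C3-O5 rises to a double bond, and C4-C1 rises to a double bond. C1-C7 drops to a single bond. N2-C3, a triple bond in the reactant, is a double bond in the product. In the product, C7 carries four different groups: a hydrogen, the ethyl ester group, the isocyanate group through N2, and a vinyl group made up of C1 and C4. C7 is therefore a stereocentre, drawn with one configuration. The ester group stays on C7 with its ethyl group and carbonyl carbon unchanged. O5 is now the terminal atom of the isocyanate group, and C4 is the terminal methylene of the vinyl group, with C1 as its inner carbon, still bearing one hydrogen.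

46 reactions that we have computed ourselves make up a card of this reaction's class: each, as drawn, a [3,3]-sigmatropic rearrangement of an allylic cyanate or thiocyanate to an isocyanate or isothiocyanate, each with a path that joins its two ends; all of them vary in the (E) group on the end carbon of the allyl part of the cyanate. Energies are electronic energies at ωB97M-V/def2-TZVP//B3LYP-D3(BJ)/def2-SVP in the gas phase; a barrier counts from the minimum at the reactant end of the path. The card's barriers have a median of 18.0 kcal/mol; eight of ten lie between 13.1 kcal/mol and 19.0 kcal/mol. How far such an estimate carries, the members show: left out in turn and given the median of the others, they are missed by 1.6 kcal/mol on the mean; for 76% of them the estimate lies within two kcal/mol. Left out in its turn, this reaction is given 18.0 kcal/mol. The barrier from the calculation itself is 20.5 kcal/mol. This barrier lies over the upper end of the span in which eight of ten of the card's barriers lie. The estimate came out 2.5 kcal/mol too low, a miss larger than the card's mean error of 1.6 kcal/mol. At the saddle point, for N2-C7 eight of ten of the card's reactions have 2.42 Å to 2.59 Å, the card estimates 2.49 Å, and the calculation gives 2.41 Å; for O5-C4 eight of ten of the card's reactions have 2.03 Å to 2.10 Å, the card estimates 2.06 Å, and the calculation gives 2.03 Å. The saddle point is early, judged by how far the bond changes have come.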